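Look first at what sits on the reacting atoms. The azide `N#CC[N:6]=[N+:1]=[N-:5]` carries a cyanomethyl group on N6, while N5 is the free end of the chain and N1 lies between them. The alkene `[CH2:7]=[C:9](C)CC` has a plain methylene end, C7, and a carbon, C9, that bears a methyl and an ethyl group. What has to happen? N6-C7 forms and N5-C9 forms, and the product `CC[C@@:9]1(C)[CH2:7][N:6](CC#N)[N:1]=[N:5]1` is a ring in which C9 has four carbon or nitrogen neighbours. At the transition state the reacting atoms form a ring of five atoms.

How high would you put the climb from the drawings alone? The forecaster reasoned that the cyano group would make the azide a somewhat readier partner for this alkene than a plain alkyl azide. It thought that the two alkyl groups on C9 would add something to the barrier. Additions of azides to plain alkenes were expected to be slow, and the height was guessed from that. For the reaction energy, the forecaster argued that two new single bonds would be paid for with one carbon-carbon pi bond and part of the azide's conjugation.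

Now you need a convention: barriers are counted from the separated molecules; unless something else is named they are given in electronic energy, in the gas phase, at ωB97M-V/def2-TZVP//B3LYP-D3(BJ)/def2-SVP. For this saddle point the calculation finds a barrier in electronic energy above the separated molecules at ωB97M-V/def2-TZVP//B3LYP-D3(BJ)/def2-SVP in the gas phase that comes to 19.3 kcal/mol. On the height of the climb, the blind forecast of 23.0 kcal/mol for the barrier in electronic energy above the separated molecules at ωB97M-V/def2-TZVP//B3LYP-D3(BJ)/def2-SVP in the gas phase came out 3.7 kcal/mol too high. The ring product lies at a -35.6 kcal/mol reaction energy in electronic energy between the separate, relaxed molecules of the two sides at ωB97M-V/def2-TZVP//B3LYP-D3(BJ)/def2-SVP in the gas phase. The blind forecast of -28.0 kcal/mol for the reaction energy in electronic energy between the separate, relaxed molecules of the two sides at ωB97M-V/def2-TZVP//B3LYP-D3(BJ)/def2-SVP in the gas phase came out 7.6 kcal/mol too high.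

From where else can you count? The two partners form a complex on their way in, and from there the same saddle point shows a barrier in electronic energy above the complex of the two partners at ωB97M-V/def2-TZVP//B3LYP-D3(BJ)/def2-SVP in the gas phase that comes to 23.0 kcal/mol. At the level of the geometries themselves, counted from the complex of the two partners the barrier in electronic energy at B3LYP-D3(BJ)/def2-SVP in the gas phase is 5.4 kcal/mol higher than counted from the separated molecules. One caution: in a basis of this size each partner borrows the other's basis functions once the two are close, which lowers the complex and the transition state by a few kcal/mol against the separated molecules (basis-set superposition).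

What do other levels say of the same geometries? Side by side, keeping the structures of the saddle point and of the minima on both sides as B3LYP-D3(BJ)/def2-SVP gave them, the barrier in electronic energy above the separated molecules in the gas phase is 13.0 kcal/mol at B3LYP-D3(BJ)/def2-SVP, 18.9 kcal/mol at B3LYP/6-31G(d), 16.3 kcal/mol at M06-2X/6-31G(d), 13.3 kcal/mol at PBE0-D3(BJ)/def2-SVP and 19.3 kcal/mol at ωB97M-V/def2-TZVP. Take the shifts one at a time: in electronic energy in the gas phase, the change from B3LYP-D3(BJ)/def2-SVP to B3LYP/6-31G(d)//B3LYP-D3(BJ)/def2-SVP raises the barrier, counted from the separated molecules, by 5.9 kcal/mol. Next, in electronic energy in the gas phase, the change from B3LYP-D3(BJ)/def2-SVP to M06-2X/6-31G(d)//B3LYP-D3(BJ)/def2-SVP raises the barrier, counted from the separated molecules, by 3.3 kcal/mol. And for the remaining functional, in electronic energy in the gas phase, the change from B3LYP-D3(BJ)/def2-SVP to PBE0-D3(BJ)/def2-SVP//B3LYP-D3(BJ)/def2-SVP moves the barrier, counted from the separated molecules, by 0.3 kcal/mol, which counts as about the same.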